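`CC(=O)[C:4]#[N+:9][N-:2]C.C/[N:5]=[CH:6]/CCC#N`

Let us begin with the ring of five atoms in which the bonds change: C4, N9 and N2 come from one partner, N5 and C6 from the other. On our board the reaction reads `CC(=O)[C:4]#[N+:9][N-:2]C.C/[N:5]=[CH:6]/CCC#N>>CC(=O)[C:4]1=[N:9][N:2](C)[C@@H:6](CCC#N)[N:5]1C`. The step drawn here, read from left to right, is a 1,3-dipolar cycloaddition of a nitrile imine to an imine.

Take the left-hand partner, `C[N-:2][N+:9]#[C:4]C(C)=O`, atom by atom. C4 carries the acetyl group and is drawn with a triple bond to N9. N9 bears the formal positive charge. N2 is joined to N9, bears the formal negative charge and carries a methyl group. Now the other partner, `C/[N:5]=[CH:6]/CCC#N`. N5 carries a methyl group and is drawn with a double bond to C6. C6 holds one hydrogen and a chain of two methylene groups that ends in the cyano group.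

Next we write the product beneath them, `CC(=O)[C:4]1=[N:9][N:2](C)[C@@H:6](CCC#N)[N:5]1C`. Two bonds form, C4-N5 and N2-C6, and these close the ring. N5-C6 drops to a single bond. C4-N9 is drawn double in this structure, and C4 still carries its acetyl group. The formal charges are gone from the drawing. That leaves us two pairs of atoms to watch: C4 with N5, and N2 with C6.

Three things are open for us: where the saddle point lies, how high it stands, and how the two new bonds share out their change along the way. We need two conventions on the board. The setting, unless another is named: electronic energy, B3LYP-D3(BJ)/def2-SVP, the gas phase, with a barrier measured from the complex of the two partners. Bond orders are Wiberg bond orders in the IAO basis.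

Where does the transition state lie? The transition state is reached at 17% of the stretch of the path in which the bonds change. How high does it stand? The calculation gives a barrier that comes to 6.8 kcal/mol in electronic energy above the complex of the two partners at B3LYP-D3(BJ)/def2-SVP in the gas phase. Beside it stands a barrier that comes to 9.2 kcal/mol in electronic energy above the complex of the two partners at ωB97M-V/def2-TZVP//B3LYP-D3(BJ)/def2-SVP in the gas phase. Which of the two new bonds has come further at that saddle point? C4-N5 is further along than N2-C6 at the transition state. Do C4-N5 and N2-C6 change together along the path, or one after the other? Along the path C4-N5 changes before N2-C6. The path runs in two stages through a single transition state, with no minimum between them.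

Let us walk on and look again at the pair C4 and N5, and at the pair N2 and C6. 51% into the stretch of the path in which the bonds change, the electronic energy at B3LYP-D3(BJ)/def2-SVP in the gas phase stands at 12.6 kcal/mol below the complex of the two partners; C4-N5 is 1.45 Å long (bond order 0.97), N2-C6 is 2.42 Å long (0.25). Now our eyes go to N2 and C6. 99% into that stretch the energy stands at -36.0 kcal/mol; C4-N5 is 1.44 Å long (bond order 1.01), N2-C6 is 1.55 Å long (0.89). At 99% of that stretch the path is not yet at its end: the energy there lies 11.0 kcal/mol above the minimum at the product end of the path. The step as drawn has a reaction energy of -47.0 kcal/mol in electronic energy between the minima at the two ends of the path at B3LYP-D3(BJ)/def2-SVP in the gas phase.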